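`c1ccc(O[C:1]([O:5][CH2:8][CH:4]=[CH2:7])=[CH2:2])cc1`

Start with the ring of six reacting atoms at the saddle point, a boat made of C1, O5, C8, C4, C7 and C2, and you can pick out each of those atoms in the reaction as drawn: `c1ccc(O[C:1]([O:5][CH2:8][CH:4]=[CH2:7])=[CH2:2])cc1>>c1ccc(O[C:1](=[O:5])[CH2:2][CH2:7][CH:4]=[CH2:8])cc1`.

As drawn, from left to right, this step is a Claisen-type [3,3]-sigmatropic rearrangement of an allyl vinyl or allyl aryl ether, sulfide or amine.

What is the starting molecule? C1 carries a double bond to the methylene end C2 and two oxygens, O5 and the oxygen of a phenoxy group. O5 leads on to an allyl chain, with C8 as its methylene, C4 as its inner carbon and C7 as its terminal methylene, joined to C4 by a double bond. Which bonds change? C2-C7 forms, a new carbon-carbon bond, and O5-C8 breaks. C1-O5 rises to a double bond, and C2-C1 drops to a single bond. At the other end of the ring, C8-C4 rises to a double bond, and C4-C7 drops to a single bond. What do you have in the product? You have a phenyl ester with O5 as its carbonyl oxygen on C1, and a chain in which C2 and C7 are linked methylene groups and C8 is now a terminal methylene on C4.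

The two barriers are taken from the reactant at its lowest located minimum; one level serves throughout, B3LYP-D3(BJ)/def2-SVP in the gas phase, for geometries and harmonic frequencies too; in this class one molecule passes through the saddle point. At absolute zero the vibrations still hold energy, the zero-point energy; its change up to the saddle point corrects the electronic barrier. This step's barrier: 22.0 kcal/mol in electronic energy, 20.8 kcal/mol with zero-point energy; the correction is -1.2 kcal/mol. 2,211 steps counted for the class: a median correction of -1.4 kcal/mol, four in five between -1.8 kcal/mol and -0.9 kcal/mol; this step's correction lies inside that range. For a further step of the class: its electronic barrier less 1.4 kcal/mol, margin 0.5 kcal/mol: enough in at least four of five counted steps. On this step the rule predicts 20.6 kcal/mol, the calculation finds 20.8 kcal/mol, 0.2 kcal/mol away, inside the margin.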